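I start with what is drawn. `Clc1cccc([C@H:9]2[CH:6]=[CH:7][CH:1]=[CH:4]2)c1` is a five-membered carbon ring hanging on a chlorophenyl group. C9 is the ring carbon that bears the aryl group, and it also bears H9. C9 has four single bonds. Its ring neighbours are C6 and C4. Each of them is the end of a double bond, C6 to C7 and C4 to C1. C7 and C1 are joined by a single bond. The chlorine sits on the aryl ring, meta to the carbon that holds C9.

Now the product, `Clc1cccc([C:9]2=[CH:6][CH:7]=[CH:1][CH2:4]2)c1`. The former H9 stands on C4. That settles the bookkeeping. H9-C9 breaks. H9-C4 forms. The hydrogen has gone to the neighbouring ring carbon. The double bonds are redrawn around it. C9-C6 rises to a double bond. C6-C7 drops to a single bond. C7-C1 rises to a double bond. C1-C4 drops to a single bond. C9 is now part of the diene and is still joined to the aryl ring. C4 is the new saturated carbon.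

One step, one hydrogen. What does it cost to pass the saddle point? What does the step give back? And how does each answer depend on the level that is named with it? I need a convention before any energy: barriers are counted from the reactant at its lowest located minimum; unless something else is named they are given in electronic energy, in the gas phase, at B3LYP-D3(BJ)/def2-SVP. Saddle point and minima were all optimised there, and every other level is a single point on those structures.

At the home level the calculation finds a barrier in electronic energy above the reactant at its lowest located minimum at B3LYP-D3(BJ)/def2-SVP in the gas phase that comes to 23.2 kcal/mol. For the two sides I note a reaction energy in electronic energy between the separate, relaxed molecules of the two sides at B3LYP-D3(BJ)/def2-SVP in the gas phase that comes to -7.5 kcal/mol.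

I stay with the levels whose names begin like the home level's and take their other endings in turn. What comes with the next one? The answer is a barrier in electronic energy above the reactant at its lowest located minimum at B3LYP-D3(BJ)/6-31G(d)//B3LYP-D3(BJ)/def2-SVP in the gas phase that comes to 26.0 kcal/mol. Against home, going from B3LYP-D3(BJ)/def2-SVP to B3LYP-D3(BJ)/6-31G(d)//B3LYP-D3(BJ)/def2-SVP, in electronic energy in the gas phase, raises the barrier, counted from the reactant at its lowest located minimum, by 2.8 kcal/mol. Then the third of this family, with a barrier in electronic energy above the reactant at its lowest located minimum at B3LYP-D3(BJ)/def2-TZVP//B3LYP-D3(BJ)/def2-SVP in the gas phase that comes to 24.4 kcal/mol. Here going from B3LYP-D3(BJ)/def2-SVP to B3LYP-D3(BJ)/def2-TZVP//B3LYP-D3(BJ)/def2-SVP, in electronic energy in the gas phase, raises the barrier, counted from the reactant at its lowest located minimum, by 1.2 kcal/mol. Its reaction energy is a reaction energy in electronic energy between the separate, relaxed molecules of the two sides at B3LYP-D3(BJ)/def2-TZVP//B3LYP-D3(BJ)/def2-SVP in the gas phase that comes to -6.9 kcal/mol.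

Next family. It has two members. I get a barrier in electronic energy above the reactant at its lowest located minimum at M06-2X/6-31G(d)//B3LYP-D3(BJ)/def2-SVP in the gas phase that comes to 24.3 kcal/mol. Again against home, going from B3LYP-D3(BJ)/def2-SVP to M06-2X/6-31G(d)//B3LYP-D3(BJ)/def2-SVP, in electronic energy in the gas phase, raises the barrier, counted from the reactant at its lowest located minimum, by 1.1 kcal/mol. For the other member, going from B3LYP-D3(BJ)/def2-SVP to M06-2X/def2-TZVP//B3LYP-D3(BJ)/def2-SVP, in electronic energy in the gas phase, moves the barrier, counted from the reactant at its lowest located minimum, by 0.6 kcal/mol, which counts as about the same.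

One level is left. For it, going from B3LYP-D3(BJ)/def2-SVP to ωB97X-D/6-311+G(d,p)//B3LYP-D3(BJ)/def2-SVP, in electronic energy in the gas phase, raises the barrier, counted from the reactant at its lowest located minimum, by 1.7 kcal/mol. For the two sides this single point has a reaction energy in electronic energy between the separate, relaxed molecules of the two sides at ωB97X-D/6-311+G(d,p)//B3LYP-D3(BJ)/def2-SVP in the gas phase that comes to -5.2 kcal/mol.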